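A forecaster in this case had the drawn structures and the list of bonds that change. It had no energy and no distance from the calculation. The step, with its reacting atoms labelled, is `FC(c1ccc(-c2cc3[c:1]([cH:5][c:6]2[O:9][C:2](C)(C)[CH:3]=[CH2:8])O/C(C3=O)=C\c2ccccc2)cc1)(F)F>>c1(ccccc1)/C=C1/C(C2=[C:1](O1)[C@H:5]([C:6](C(c1ccc(cc1)C(F)(F)F)=C2)=[O:9])[CH2:8][CH:3]=[C:2](C)C)=O`. The change drawn is a Claisen rearrangement of an allyl aryl ether.

In the reactant, O9 joins the ring carbon C6 to the tertiary carbon C2, which bears two methyl groups and the vinyl group made up of C3 and C8. The neighbouring ring carbon C5 carries a hydrogen and lies between C6 and C1. In the product, C5 carries a hydrogen and the new side chain, and C6 is a ketone carbon. Between the two structures the C8-C5 bond forms and the C2-O9 bond breaks. O9-C6 and C3-C2 each rise to a double bond, and C8-C3 turns into a single bond.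

The forecaster reasoned that the ring would give up its benzene-like character. It judged that this loss would raise the barrier. The forecaster thought that an unsubstituted allyl aryl ether would need a climb above the one here. It reasoned that the two methyl groups on C2 would weaken the breaking carbon-oxygen bond. It expected them to stabilise cationic or radical character at C2. The forecaster argued that the ring carbonyl group would make the aryloxy fragment a better leaving group. It thought that the para-trifluoromethylphenyl group would have a similar, smaller effect. The ring oxygen on C1 was thought to make C5 electron-rich and to favour attack by C8. The forecaster concluded that the barrier would stay below that of the unsubstituted ether. It pictured a transition state early in bond formation and advanced in bond breaking. It expected both partial bonds to be long.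

The first question is the height of the barrier. Barriers count from the minimum at the start of the path, as gas-phase electronic energy. Energies and coordinates were produced by OrbMol v2 (a neural network potential). For this step the calculation returns a barrier of 30.1 kcal/mol. The blind guess of 29.0 kcal/mol for the barrier proved 1.1 kcal/mol too low. The path started from one starting conformer.

The remaining questions concern the bonds themselves. The Wiberg bond orders stem from GFN2-xTB. Within the ring, the saddle point shows C6-C5 with a bond order of 1.19 in the transition structure, C5-C1 with a bond order of 1.27 and O9-C6 with a bond order of 1.48. In the allyl part, the same structure has C3-C2 with a bond order of 1.39 and C8-C3 with a bond order of 1.51.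

Next comes the forming bond, and the product gives its reference with C8-C5 of length 1.57 Å at the product end of the path. The computed saddle point has C8-C5 with a bond order of 0.30 at the saddle and a C8-C5 distance of 2.22 Å at the transition state. The forecast of 2.45 Å for C8-C5 ended up 0.23 Å too long.

The breaking bond is the remaining item, and the reactant has C2-O9 at 1.46 Å at the path's reactant end. The computed saddle point has C2-O9 with a bond order of 0.24 in the transition structure and a C2-O9 distance of 2.16 Å at the saddle point. The guess of 2.35 Å for C2-O9 came out 0.19 Å too long. The potential aims to copy ωB97M-V in def2-TZVPD. A correction fitted to DFT on related steps lowered the energy of the saddle point by three tenths of a kcal/mol.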